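Four bonds have to be made or broken in `Cl[C:8]1=[CH:12][CH2:13][CH2:1][CH:11]=[CH:6]1.O=C1OC(=O)[CH:2]=[CH:3]1>>Cl[c:8]1[cH:12][cH:13][cH:1][cH:11][cH:6]1.O=C1OC(=O)[CH2:2][CH2:3]1`: H13-C3 and H1-C2 form, H13-C13 and C1-H1 break. The step drawn here, read from left to right, is a transfer of two hydrogens from a dihydroarene to an alkene, drawn as one step.

The molecule that gives up the hydrogens is `Cl[C:8]1=[CH:12][CH2:13][CH2:1][CH:11]=[CH:6]1`, a cyclohexadiene with one chlorine on its ring. That ring is a six-membered ring of carbon. Two methylene carbons, C13 and C1, stand side by side in it, and the other four ring carbons, C12, C8, C6 and C11, carry the two drawn double bonds, C8-C12 and C11-C6, which are joined through C6-C8. C13 and C1 each hold two hydrogens, and one of each pair moves: H13 from C13, H1 from C1. The other hydrogen stays where it is. Nothing but hydrogen and ring carbon is attached to C13 or C1. C13 has C12 as its neighbour in the diene, C1 has C11, and both of these carry one hydrogen each. The chlorine stands on C8, which is bonded to C12 and C6, and that places it on neither of the two methylene carbons nor on a carbon next to one. C6 carries one hydrogen.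

The molecule that takes up the hydrogens is `O=C1[CH:3]=[CH:2]C(=O)O1`, maleic anhydride, a five-membered ring of four carbons and one oxygen. C2 and C3 are its two alkene carbons. Each of them bears one hydrogen and one carbonyl carbon of the anhydride, and the two carbonyl carbons are linked through the ring oxygen. H13 arrives on C3 and the former H1 on C2, C3-C2 drops to a single bond, and the product is `O=C1CCC(=O)O1`, succinic anhydride.

The diene ends as `Cl[c:8]1[cH:12][cH:13][cH:1][cH:11][cH:6]1`, chlorobenzene. C13-C1 gains double-bond character, as do C13-C12, C1-C11 and C6-C8, while C11-C6 and C8-C12, drawn double in the diene, end as bonds of the benzene ring. The chlorine stays on C8. C13 is bonded to C1 and C3 is bonded to C2, and the reaction as drawn moves H13 and H1 between these two pairs of carbons in the same step.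

At B3LYP-D3(BJ)/def2-SVP in the gas phase: electronic energies, counted from the complex of the two partners; a bond's progress is the share made of its change in Wiberg bond order between the path's two ends. 28.3 kcal/mol is the barrier, -39.6 kcal/mol the reaction energy. The saddle point in numbers: H13-C3 1.44 Å (bond order 0.38), H1-C2 1.52 Å (bond order 0.32), H13-C13 1.31 Å (bond order 0.52) and C1-H1 1.27 Å (bond order 0.58). On the mean the four forming and breaking bonds have come 39% of their way at the saddle point; the 33 steps of its class computed alike show a median of 40%, eight of ten between 39% and 41%: this step lies at the lower edge of that span, within a point of its end. Of these steps the half with a reaction energy of -39.0 kcal/mol or under has its saddle points at a median of 40%, the other half at 41%: within a point of each other: in this class the two halves do not part; this step is of the more downhill half. Beside two other classes computed alike, from the most downhill on, each with its median reaction energy and the median of how far the bonds have come at its saddle points: this step's class, 33 steps: -39.0 kcal/mol, 40%; a [2+2] cycloaddition of a ketene with an alkene to a cyclobutanone, 53 steps: -28.4 kcal/mol, 41%; an electrocyclic ring opening of a cyclobutene, 210 steps: -9.5 kcal/mol, 45%. Within one point of the median of this step's class: there lie eight of ten or more of its steps, and so much a next step of the class has to allow for. This step's barrier is better taken from ωB97M-V/def2-TZVP, which on the same geometries gives 37.0 kcal/mol.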